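Let us put the step on the board: `C(C)(C/C=C/[CH:2]=[CH:1]/C(NC1=CC(=O)[C@H]2O[C@H]2C1=O)=O)C.[CH:4]1=[CH:5][CH:6]=[CH:8]C1.c1(NC(Nc2cc(C(F)(F)F)cc(C(F)(F)F)c2)=S)cc(cc(c1)C(F)(F)F)C(F)(F)F>>[C@H:4]12[CH:5]=[CH:6][C@H:8]([C@@H:1]([C@H:2]1/C=C/CC(C)C)C(NC1C([C@@H]3O[C@@H]3C(=O)C=1)=O)=O)C2.c1(cc(NC(Nc2cc(C(F)(F)F)cc(c2)C(F)(F)F)=S)cc(c1)C(F)(F)F)C(F)(F)F`. We begin with what sits around the reacting atoms. C1 and C2 are joined by a double bond, and C1 carries the amide carbonyl. The nitrogen of that amide sits on a six-membered ring with two ketone carbonyls and a fused epoxide. C2 carries a second alkene, which ends in an isobutyl group. In the cyclopentadiene, C4=C5 and C6=C8 are the double bonds as drawn, and a ring methylene links C4 to C8. The diaryl thiourea stands on both sides of the arrow as the same molecule, with four trifluoromethyl groups on its two aryl rings.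

C2-C4 and C1-C8 are the new bonds. C2-C1 falls to a single bond, as do C4-C5 and C6-C8, and C5-C6 rises to a double bond. In kind, the step is a Diels-Alder reaction of an unsaturated carbonyl compound with a thiourea beside it.

The forecaster was shown the drawings, the changing bonds, the method and what was asked, and no number. The forecaster reasoned that the amide carbonyl on C1 would polarise the alkene and make C2 the electrophilic end. It expected the C2-C4 bond to be the better formed of the two at the transition state. The forecaster assumed that the diaryl thiourea would bind the amide carbonyl or a neighbouring ring carbonyl, and that this would widen the imbalance by adding charge-transfer character. The alkenyl group on C2 and the weak acceptor power of an amide should temper that imbalance. One would therefore expect a clearly asynchronous but concerted transition state, with the C1-C8 distance the longer one. The forecaster judged the cyclopentadiene a reactive partner. It reasoned that the substrate would lose conjugation and be only moderately activated, and that the thiourea would pull the barrier down. The coordinates and energies were produced by a neural network potential named OrbMol v2. The potential stands in for ωB97M-V/def2-TZVPD. Geometries and energies both carry a correction from a small network trained on like steps at the potential's target DFT level.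

On to the transition state. The Wiberg bond orders are those of GFN2-xTB. The computed structure has a C2-C4 separation of 2.04 Å and C1-C8 at 2.33 Å at the saddle point. The guess of 2.11 Å for C2-C4 came out 0.07 Å too long. For the other new bond, the forecast of 2.50 Å for C1-C8 ended up 0.17 Å too long.

How far have the bonds changed in this picture? The new bonds carry a bond order of 0.42 for C2-C4 and a bond order of 0.24 for C1-C8. The double bonds as drawn show a bond order of 1.35 for C2-C1, a bond order of 1.39 for C4-C5 and a bond order of 1.48 for C6-C8. The link inside the cyclopentadiene comes out with a bond order of 1.42 for C5-C6.

Now, what is the barrier? Gas-phase electronic energy is meant, counted from the minimum on the reactant side; at the reactant end the molecules lie together as one complex. The computation yields a 20.3 kcal/mol barrier. The blind guess of 16.0 kcal/mol for the barrier was 4.3 kcal/mol too low. On the product side, we write down an energy of reaction of -16.8 kcal/mol between the minima at either end, where the products stay together as one complex. Just one starting arrangement and conformer of the partners was followed. The drawing leaves out a hydrogen bond from a hydrogen on nitrogen of the diaryl thiourea to a carbonyl oxygen (two bonds from C1), present at all three points. The carbonyl group on the alkene lies under the diene (endo), and the other approach is not told here.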